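Bonds to make and change in `C/[N:6]=[C:7](\C)[CH-:5][N+:8]#[C:4]c1ccc(Br)cc1>>C[n:6]1[c:7](C)[cH:5][n:8][c:4]1-c1ccc(Br)cc1`: C4-N6 has to form, while C5-C7, C4-N8 and C7-N6 have to change order.

As drawn, from left to right, this step is a ring closure of a C-imidoyl nitrile ylide to an imidazole.

Start with the reactant. Its open chain runs N6, C7, C5, N8, C4: five atoms in a row, with N6 and C4 at the two ends. N6 carries a methyl group and is double-bonded to C7. C7 carries another methyl group and has a single bond to C5. C5 bears one hydrogen and the formal negative charge. N8 bears the formal positive charge, with a single bond to C5 and a triple bond to C4. C4 has no hydrogen; its other neighbour is the bromophenyl ring, with the bromine para to the point of attachment. The two formal charges sit on neighbouring atoms, C5 and N8, and the molecule as a whole is neutral.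

Now the changes. The new bond joins the two ends of the chain, C4 to N6. None of the drawn bonds breaks outright. C5-C7 rises to a double bond. C7-N6 drops to a single bond. C4-N8, drawn as a triple bond in the reactant, is drawn as a double bond in the product.

What is new in `C[c:7]1[cH:5][n:8][c:4](-c2ccc(Br)cc2)[n:6]1C` is a five-membered ring, and the structure carries no formal charges. N6 now has three single bonds, to its methyl group, to C7 and to C4, and C4 keeps the bromophenyl ring.

Geometries from B3LYP-D3(BJ)/def2-SVP; on them electronic energies in the gas phase, barriers from the reactant at its lowest located minimum. This step's barrier reads 1.8 kcal/mol at B3LYP/def2-SVP and 1.3 kcal/mol at B3LYP-D3(BJ)/def2-SVP, a move by -0.5 kcal/mol. That move has a median of -0.9 kcal/mol in its class (42 steps computed alike) and runs from -1.2 kcal/mol to 0.0 kcal/mol in eight of ten: this step lies inside that span. The barrier at B3LYP/def2-SVP with the class's median added came within 0.9 kcal/mol of the barrier at B3LYP-D3(BJ)/def2-SVP in eight of ten or more of these steps: allow for as much on a next step of the class. For this step too the sum came within the allowance: 0.9 kcal/mol, 0.4 kcal/mol from its barrier at B3LYP-D3(BJ)/def2-SVP; with nothing added the two barriers lie 0.5 kcal/mol apart; this step is one of the 42 steps counted.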